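`C=C/[CH:7]=[N+:2](/C)[O-:3].CC(=O)[C:5]#[CH:1]`

Five reacting atoms make up the ring at the saddle point, C7, N2, O3, C5 and C1, and you can find each of them in the reaction as drawn: `C=C/[CH:7]=[N+:2](/C)[O-:3].CC(=O)[C:5]#[CH:1]>>C=C[C@@H:7]1[N:2](C)[O:3][C:5](C(C)=O)=[CH:1]1`. As drawn, from left to right, this step is a 1,3-dipolar cycloaddition of a nitrone to an alkyne.

Take the left-hand molecule. What do you see? A chain of three atoms, C7, N2 and O3. C7 is joined to N2 by a double bond, N2 carries a formal positive charge, and O3, singly bonded to N2, carries a formal negative charge. What else sits at these atoms? N2 bears a methyl group, and C7 bears one hydrogen and a vinyl group, whose carbon-carbon double bond is drawn unchanged on both sides of the reaction. And the partner? It is a terminal alkyne, with C5 triple-bonded to C1. C1 bears one hydrogen, and C5 bears an acetyl group, whose carbonyl is also drawn unchanged.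

Which bonds change? Two bonds form: C7-C1 joins the carbon of the nitrone to the hydrogen-bearing end of the alkyne, and O3-C5 joins the oxygen of the nitrone to the acetyl-bearing end. C7-N2 drops to a single bond, and C1-C5 drops to a double bond.

What is new in the product? A ring runs through C7, N2, O3, C5 and C1, and N2 and O3 are neutral. C7 is now a saturated carbon, drawn with a defined configuration, and C1 and C5 are the two carbons of the double bond in the ring.

Counted from the separated molecules; in this class two molecules meet at the saddle point; all at B3LYP-D3(BJ)/def2-SVP in the gas phase, the geometries and harmonic frequencies too. Added here is the change in zero-point energy, the energy that a molecule's vibrations keep even at absolute zero. In electronic energy 6.1 kcal/mol, with zero-point energy 7.0 kcal/mol: this reaction's correction comes to +0.9 kcal/mol. Four in five of 203 counted reactions of the class show a correction from +0.8 kcal/mol to +1.4 kcal/mol, median +1.1 kcal/mol. What to try on a further reaction of the class: add 1.1 kcal/mol, allow a margin of 0.3 kcal/mol; at least four cases in five stayed inside that. 6.1 kcal/mol plus 1.1 kcal/mol makes 7.2 kcal/mol; computed: 7.0 kcal/mol; the gap, 0.2 kcal/mol, lies inside the margin.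

How often such an estimate holds was counted on some computed cases of the class; for further cases it may hold less often.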